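Start with what is drawn. The first molecule, `CC[C:7]#[N+:6][N-:9]C`, is a chain of three reacting atoms: C7 carries an ethyl group, N6 sits in the middle with a formal positive charge, and N9 carries a methyl group and a formal negative charge. The second molecule, `[CH:3]#[C:8]OC`, is an alkyne: C8 bears a methoxy group, and C3 bears only a hydrogen. In the product `CC[c:7]1[n:6][n:9](C)[cH:3][c:8]1OC` these atoms are joined in a five-membered ring. C7-C8 forms and N9-C3 forms, so the ethyl-bearing carbon ends up next to the methoxy-bearing carbon, and the methylated nitrogen next to the ring carbon that keeps its hydrogen.

How high should the climb be? The forecaster reasoned that a three-atom partner of this kind is very reactive toward ordinary alkynes, so the barrier should be low. It reasoned that the methoxy group makes C3 the more nucleophilic alkyne carbon and that C7 is the electrophilic end of the chain. Joining C7 to C8 would then be the less welcome sense of addition, and the forecaster expected some added cost from it. The ethyl and methyl groups were thought to be mostly spectators. For the reaction energy, the forecaster argued that two pi bonds are traded for two sigma bonds. It expected a further gain from the kind of ring that closes, and a very large release of energy overall.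

Before any number, the convention: barriers are counted from the separated molecules; unless something else is named they are given in electronic energy, in the gas phase, at ωB97M-V/def2-TZVP//B3LYP-D3(BJ)/def2-SVP. For this saddle point the calculation gives a barrier of 6.8 kcal/mol in electronic energy above the separated molecules at ωB97M-V/def2-TZVP//B3LYP-D3(BJ)/def2-SVP in the gas phase. On the height of the climb, the blind forecast of 11.0 kcal/mol for the barrier in electronic energy above the separated molecules at ωB97M-V/def2-TZVP//B3LYP-D3(BJ)/def2-SVP in the gas phase came out 4.2 kcal/mol too high. The product side comes out with a -117.0 kcal/mol reaction energy in electronic energy between the separate, relaxed molecules of the two sides at ωB97M-V/def2-TZVP//B3LYP-D3(BJ)/def2-SVP in the gas phase. The blind forecast of -78.0 kcal/mol for the reaction energy in electronic energy between the separate, relaxed molecules of the two sides at ωB97M-V/def2-TZVP//B3LYP-D3(BJ)/def2-SVP in the gas phase came out 39.0 kcal/mol too high.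

That one barrier is only one way of quoting this saddle point. Keeping the structures fixed and changing the method, on the geometries optimised at B3LYP-D3(BJ)/def2-SVP, the saddle point's and those of the minima on both sides, the barrier in electronic energy above the separated molecules in the gas phase comes to 3.7 kcal/mol at B3LYP-D3(BJ)/def2-SVP, 7.9 kcal/mol at B3LYP/6-31G(d), 6.2 kcal/mol at B3LYP-D3(BJ)/def2-TZVP, 5.4 kcal/mol at PBE0-D3(BJ)/def2-TZVP and 6.8 kcal/mol at ωB97M-V/def2-TZVP. Counted as shifts against the method that supplied the geometries, going from B3LYP-D3(BJ)/def2-SVP to B3LYP/6-31G(d)//B3LYP-D3(BJ)/def2-SVP, in electronic energy in the gas phase, raises the barrier, counted from the separated molecules, by 4.2 kcal/mol. With the triple-zeta basis, going from B3LYP-D3(BJ)/def2-SVP to B3LYP-D3(BJ)/def2-TZVP//B3LYP-D3(BJ)/def2-SVP, in electronic energy in the gas phase, raises the barrier, counted from the separated molecules, by 2.5 kcal/mol. With the other hybrid functional, going from B3LYP-D3(BJ)/def2-SVP to PBE0-D3(BJ)/def2-TZVP//B3LYP-D3(BJ)/def2-SVP, in electronic energy in the gas phase, raises the barrier, counted from the separated molecules, by 1.8 kcal/mol.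

The surroundings come next. For acetonitrile, going from the gas phase to a conductor-like polarizable continuum model of acetonitrile at B3LYP-D3(BJ)/def2-SVP, in electronic energy, raises the barrier, counted from the separated molecules, by 2.1 kcal/mol, and going from the gas phase to the SMD (solvation model based on density) continuum model of acetonitrile at B3LYP-D3(BJ)/def2-SVP, in electronic energy, raises the barrier, counted from the separated molecules, by 1.6 kcal/mol. For toluene, going from the gas phase to a conductor-like polarizable continuum model of toluene at B3LYP-D3(BJ)/def2-SVP, in electronic energy, raises the barrier, counted from the separated molecules, by 1.2 kcal/mol, and going from the gas phase to the SMD (solvation model based on density) continuum model of toluene at B3LYP-D3(BJ)/def2-SVP, in electronic energy, moves the barrier, counted from the separated molecules, by 1.0 kcal/mol, which counts as about the same.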